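`C[C:7](=O)[O:8]/[CH:5]=[CH:2]\[C:3](c1ccccn1)=[O:6]>>C[C:7](=O)[O:6]/[C:3](c1ccccn1)=[CH:2]\[CH:5]=[O:8]`

`C[C:7](=O)[O:8]/[CH:5]=[CH:2]\[C:3](c1ccc(F)cc1)=[O:6]>>C[C:7](=O)[O:6]/[C:3](c1ccc(F)cc1)=[CH:2]\[CH:5]=[O:8]`

Each of the two reactions drawn here, read from left to right, is a 1,5-shift of an acyl group between the two oxygens of an enol ester of a 1,3-dicarbonyl compound.

Both reactions run on one chain of atoms, shared by the 2-pyridyl member and the 4-fluorophenyl member. Each reactant is an enol ester: O8 carries the acetyl group through its carbonyl carbon C7 and is bonded to C5, C5 is double-bonded to C2, and C2 is joined to the ketone carbon C3, which bears the carbonyl oxygen O6. In both reactions O6-C7 forms and O8-C7 breaks, so the acetyl group passes from O8 to O6. In the same step, as drawn, C3-C2 rises to a double bond, C2-C5 drops to a single bond, C5-O8 rises to a double bond and O6-C3 drops to a single bond. The one group that is changed is bonded to C3: a 2-pyridyl ring in the 2-pyridyl member, a 4-fluorophenyl ring in the 4-fluorophenyl member. C3 neither gains nor loses a bond to another atom, and it stands next to O6, the atom that gains the bond to C7. In the 2-pyridyl ring the nitrogen is next to the ring carbon attached to C3; in the 4-fluorophenyl ring the fluorine stands para to that attachment. Each product carries the acetyl group on O6, has C3 double-bonded to C2, and ends in an aldehyde group made up of C5 and O8.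

The kind of energy and the level stay the same throughout: electronic energy, at B3LYP-D3(BJ)/def2-SVP; two barriers that lie 1.0 kcal/mol or less apart count as too close to call; no structure is optimised anew in the solvent model: the geometries are the gas-phase ones; the two barriers have the same kind of zero: the reactant at its lowest located minimum. The 2-pyridyl member comes to a barrier of 14.4 kcal/mol in the gas phase, the 4-fluorophenyl member to one of 13.2 kcal/mol: the 4-fluorophenyl member has the lower barrier, by 1.2 kcal/mol. In a conductor-like polarizable continuum model of acetonitrile the calculation gives 15.5 kcal/mol for the 2-pyridyl member and 14.7 kcal/mol for the 4-fluorophenyl member: the two lie 0.8 kcal/mol apart, too close to call. From the gas phase to the conductor-like model of acetonitrile the 2-pyridyl member's barrier moves by +1.1 kcal/mol and the 4-fluorophenyl member's by +1.5 kcal/mol; with its sign, as the 4-fluorophenyl member's barrier less the 2-pyridyl member's, the gap reads -1.2 kcal/mol and then -0.8 kcal/mol: a move of 0.4 kcal/mol. Taking the counted pairs of the class together, 311 pairs of 235 reactions, a gap moves by 0.3 kcal/mol in the median where a barrier moves by 0.5 kcal/mol (sizes alone), and by 0.8 kcal/mol or less in eight pairs of ten; of the 175 pairs whose gap is called in the gas phase, the order in the conductor-like model of acetonitrile is the same in 149, the reverse in none and too close to call in 26; this pair is among those counted. Should a further pair of this class come up, the gap in the gas phase stands for the gap in the conductor-like model of acetonitrile, give or take 0.8 kcal/mol in eight cases of ten; a barrier by itself moves by 0.5 kcal/mol in the median, more than a gap (0.3 kcal/mol) but less than twice as far; how true the continuum model is lies outside these numbers. This pair's gap moves by 0.4 kcal/mol, within the allowance of 0.8 kcal/mol; and the order that is called in the gas phase cannot be called in the conductor-like model of acetonitrile.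

How often such an estimate holds was counted on some computed cases of the class; for further cases it may hold less often.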